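`C[NH+:3](C)[CH2-:6].C[CH3:8]`

What did the forecaster think on seeing the two structures? The forecaster pictured C6, once its bond to nitrogen had stretched, as a carbon that could bind both a hydrogen and a carbon of the second molecule.

What do the drawn structures themselves say? The reactants are `C[NH+:3](C)[CH2-:6]` and `C[CH3:8]`. In the ylide, C6 bears a formal negative charge and N3 next to it a formal positive one. The products are `C[NH:3]C` and `C[CH2:8][CH3:6]`, both without formal charges. Four bonds change between the two sides. C6-H8 forms and C8-C6 forms. C6-N3 breaks and C8-H8 breaks.

How high did the forecaster expect the barrier to be? The forecaster reasoned that the carbon-hydrogen bond of the hydrocarbon would be strong and would offer nothing to invite attack. It reasoned that the bond to nitrogen would have to lengthen before C6 could take up its two new partners. The forecaster thought that four bonds changing at once would add to the cost. The forecaster judged the amine to be a reasonably good leaving fragment, but it thought that this help would be small. A high barrier was therefore expected.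

What geometry did the forecaster picture? The new bond from C6 to hydrogen was expected to be partly made, and the bond to nitrogen was expected to be stretched beyond its length in the ylide. The forecaster argued that the step would demand reorganisation of many bonds even with a product of much lower energy, so it expected a central transition state and not an early one.

What does the saddle point look like in the calculation? It shows lengths of 1.28 Å for C6-H8 and 2.29 Å for C8-C6 and 2.44 Å for C6-N3 and 1.28 Å for C8-H8 at the transition state.

How far has each bond changed there? For what follows, bond orders are Wiberg bond orders in the IAO basis and charges are IAO charges, at B3LYP-D3(BJ)/def2-SVP on the data set's geometries. The calculation gives these shares: C6-H8 stands at 53% of its change in bond order at the transition state, and C8-H8 stands at 54% of its change in bond order. For the other two bonds, C8-C6 stands at 48% of its change in bond order, and C6-N3 stands at 81% of its change in bond order. Over the set, the four forming and breaking bonds have made 59% of their change in bond order on average.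

What are the energies? By convention, energies are given in electronic energy at B3LYP-D3/TZVP in the gas phase, unless something else is named, and a barrier is counted from the separate reactants, each as the data set optimised it on its own. The RGD1 data set gives the energies, at B3LYP-D3/TZVP; ours, on the set's geometries, are the bond orders and charges, at B3LYP-D3(BJ)/def2-SVP; the set assigned the saddle point to this reaction with a trained classifier, and it reports no path followed from it at a DFT level. The calculation gives a 29.0 kcal/mol barrier in electronic energy at B3LYP-D3/TZVP in the gas phase (above the separate reactants, each as the data set optimised it on its own). Between the two sides it gives a reaction energy of -64.2 kcal/mol in electronic energy at B3LYP-D3/TZVP in the gas phase (between the molecules of the two sides, each as the data set optimised it on its own). For the way back it gives a reverse barrier in electronic energy at B3LYP-D3/TZVP in the gas phase (above the separate products, each as the data set optimised it on its own) that comes to 93.2 kcal/mol.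

What became of each item? On the barrier: the blind forecast of 45.0 kcal/mol for the barrier in electronic energy at B3LYP-D3/TZVP in the gas phase (above the separate reactants, each as the data set optimised it on its own) was 16.0 kcal/mol too high. On the bond from C6 to hydrogen: the blind forecast of 1.35 Å for C6-H8 at the transition state was 0.07 Å too long, which counts as a hit. On the bond from C6 to nitrogen: the forecast of 1.95 Å for C6-N3 was 0.49 Å too short. On the position of the saddle point: the blind forecast that the transition state would be central holds: the transition state is central.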